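Let us put on the board what the forecaster could see: the two drawn molecules, the labels on the reacting atoms, and which bonds change. Everything the calculation later produced was hidden from it. To fix the names, partner A is `C[CH2:9][C:1](N)(O)[OH:6]`, which bears C1, H6, O6 and C9, and partner B is `[CH2:7]=[O:3]`, which bears O3 and C7. As drawn, C1 carries the amino group, two hydroxyl groups and the ethyl group through C9. The bonds C7-C9 and O3-H6 form, while C9-C1 and H6-O6 break. The products are `NC(=O)O` and `CCCO`, and the reacting atoms close a ring of six at the saddle point.

Now the reasoning from the structures alone. The forecaster reasoned that the migrating carbon is a primary alkyl carbon with nothing to stabilise carbanion-like character. It reasoned that this carbon would have to be partly bonded to both of its carbon neighbours at once, with poor overlap. The heteroatom groups on C1 were mistakenly thought to do nothing for the departure of carbon, though their lone pairs in fact assist it by donating to C1. The forecaster concluded that the barrier should lie above those of ordinary hydrogen transfers. The proton shift was thought to be the easy part of the step. The forecaster pictured the proton between the two oxygens, and it expected the proton to stay somewhat closer to its old oxygen. The forecaster judged that the transition state would be balanced between reactants and products.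

We turn to the optimised saddle point, and we begin with the proton. On the side of its old oxygen, the starting structure has an H6-O6 distance of 0.97 Å at the reactant end of the path, and the saddle point has an H6-O6 distance of 1.00 Å at the transition state. The forecast of 1.15 Å for H6-O6 was 0.15 Å too long, which counts as a hit. On the side of the formaldehyde oxygen we find an O3-H6 distance of 1.67 Å, against an O3-H6 distance of 0.98 Å at the product end of the path. For this contact, the blind forecast of 1.30 Å for O3-H6 at the transition state was 0.37 Å too short.

The carbon skeleton comes next. The ethyl carbon sits with a C9-C1 distance of 2.23 Å and a C7-C9 distance of 2.37 Å. A word on terms: by bond order is meant the Wiberg bond order in the IAO basis, by charge the IAO charge. In these terms C9-C1 has covered 60% of the way to its product bond order at the transition state, and C7-C9 has covered 31% of the way to its product bond order. For the two bonds to hydrogen, O3-H6 has covered 16% of the way to its product bond order, and H6-O6 has covered 15% of the way to its product bond order. Over the whole set, the four forming and breaking bonds have made 30% of their change in bond order on average. As to where the saddle point lies on the path, the blind forecast that the transition state would be central does not hold: the transition state is early.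

What remains is the height of the climb. Our convention is this: unless something else is named, an energy here is an electronic energy at B3LYP-D3(BJ)/def2-SVP in the gas phase, and a barrier is counted from the complex of the two partners. The step ends with a -38.7 kcal/mol reaction energy in electronic energy between the minima at the two ends of the path at B3LYP-D3(BJ)/def2-SVP in the gas phase. At the geometry we have just walked through, the calculation gives a barrier of 52.4 kcal/mol in electronic energy above the complex of the two partners at B3LYP-D3(BJ)/def2-SVP in the gas phase. On that height, the blind forecast of 43.0 kcal/mol for the barrier in electronic energy above the complex of the two partners at B3LYP-D3(BJ)/def2-SVP in the gas phase was 9.4 kcal/mol too low. With the geometries unchanged, a better level, ωB97M-V/def2-TZVP, gives this step a barrier of 61.4 kcal/mol.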